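Two new bonds have to be made in `CN(C)C(=O)[CH:6]=[N+:7]=[N-:3].C[C:9]1=[CH:2]C1>>CN(C)C(=O)[C@@H:6]1[N:7]=[N:3][C@@H:2]2C[C@:9]12C`: C6-C9 and N3-C2. The step drawn here, read from left to right, is a 1,3-dipolar cycloaddition of a diazo compound to an alkene.

What is the diazo partner? It is `CN(C)C(=O)[CH:6]=[N+:7]=[N-:3]`, with the chain C6, N7, N3. C6 carries one hydrogen and the dimethylamide group, attached through its carbonyl carbon. N7 bears the formal positive charge, and N3, at the end of the chain, bears the formal negative charge. C6-N7 and N7-N3 are both drawn as double bonds.

What is the alkene? It is `C[C:9]1=[CH:2]C1`, a cyclopropene. Its three-membered ring holds C9, C2 and one unlabelled methylene carbon. C9-C2 is the double bond of that ring. C9 carries a methyl group, and C2 carries one hydrogen.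

Which end meets which? The amide-bearing carbon C6 joins the methyl-bearing carbon C9 in the new bond C6-C9. The terminal nitrogen N3 joins the hydrogen-bearing carbon C2 in the new bond N3-C2.

What becomes of the bonds already present? C6-N7 drops to a single bond, and C9-C2 drops to a single bond. N7-N3 is drawn as a double bond on both sides of the arrow. Every link between atoms in the two molecules stays in place.

What is new in `CN(C)C(=O)[C@@H:6]1[N:7]=[N:3][C@@H:2]2C[C@@:9]21C`? It has a five-membered ring of C6, N7, N3, C2 and C9, fused along C9-C2 to the three-membered ring. The formal charges on N7 and N3 are gone. C6 now bears its hydrogen, the dimethylamide group and two ring bonds, and C6, C2 and C9 are each drawn as stereocentres.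

Counted from the separated molecules: electronic energies, gas phase, geometries from B3LYP-D3(BJ)/def2-SVP throughout. 19.6 kcal/mol at B3LYP/def2-SVP, 9.9 kcal/mol at B3LYP-D3(BJ)/def2-SVP: this step's barrier moves by -9.7 kcal/mol between the two. Over 633 steps of the class, computed alike, that change has a median of -8.4 kcal/mol; its middle eight tenths run from -10.2 kcal/mol to -6.8 kcal/mol: this step lies inside that span. What to allow for on a next step of this class computed alike: 1.8 kcal/mol around the barrier at B3LYP/def2-SVP with the class's median added, as in eight of ten or more of these steps. For this step too the sum came within the allowance: 11.2 kcal/mol, 1.3 kcal/mol from its barrier at B3LYP-D3(BJ)/def2-SVP.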